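`CC(C)/[CH:6]=[S+:9]/[O-:2].Fc1ccccc1[CH:1]=[CH2:7]>>CC(C)[C@H:6]1[S:9][O:2][CH2:7][C@@H:1]1c1ccccc1F`

`CC(C)/[CH:6]=[S+:9]/[O-:2].C1CC([CH:1]=[CH2:7])C1>>CC(C)[C@H:6]1[S:9][O:2][CH2:7][C@@H:1]1C1CCC1`

The pair shown is made of two reactions of a single class: from left to right as drawn, a 1,3-dipolar cycloaddition of a sulfine (a thiocarbonyl oxide) to an alkene each time.

The single change between the two reactions is the group on C1: a 2-fluorophenyl ring in the 2-fluorophenyl member, a cyclobutyl ring in the cyclobutyl member. Two molecules stand on the left-hand side of each reaction. One is the sulfine, common to both members, with an isopropyl group and a hydrogen on C6, a double bond between C6 and S9, and a single bond between S9 and O2; S9 carries a formal positive charge and O2 a formal negative charge. The other is an alkene, with C1 doubly bonded to the terminal methylene carbon C7. One molecule stands on the right-hand side of each reaction: a ring of five atoms, running C6, S9, O2, C7, C1, with no formal charges. Two bonds are new on the right-hand side: C6-C1 forms and O2-C7 forms. C6-S9 drops to a single bond, and C1-C7 drops to a single bond. On both sides the changed group stands directly on C1, an atom whose bonds change; on the right-hand side that atom is a member of the five-membered ring. In the 2-fluorophenyl member, the fluorine atom stands on the ring carbon adjacent to the one bonded to C1, away from the atoms whose bonds change.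

The same structures, optimised at B3LYP-D3(BJ)/def2-SVP, are used for both kinds of energy, and the harmonic frequencies come from that level; one definition serves both members: right-hand side less left-hand side, taken between the separate, relaxed molecules of the two sides; which member has the lower, that is the more negative, reaction energy is said only for differences above 1.0 kcal/mol; the reaction energies compared come from the single level B3LYP-D3(BJ)/def2-SVP, for the gas phase; the conditions behind a free energy are an ideal gas at 1 atm for each molecule, and 298.15 K; two molecules end as one in both reactions: translation and rotation are given up for vibration, a loss of entropy that the free energy counts and the electronic energy does not.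

In electronic energy the reaction energy of the 2-fluorophenyl member is -43.7 kcal/mol and that of the cyclobutyl member -45.0 kcal/mol, so that the cyclobutyl member lies 1.3 kcal/mol lower.

The 2-fluorophenyl member has a reaction energy of -24.6 kcal/mol in free energy, the cyclobutyl member one of -26.3 kcal/mol; the difference comes to 1.7 kcal/mol, and the lower value belongs to the cyclobutyl member.

Run the cyclobutyl member's reaction forwards and the 2-fluorophenyl member's backwards, on paper: the energy of that exchange is the cyclobutyl member's reaction energy less the 2-fluorophenyl member's.

On going from electronic energy to free energy the reaction energy of the 2-fluorophenyl member shifts by +19.1 kcal/mol, the one of the cyclobutyl member by +18.7 kcal/mol: the difference goes from -1.3 kcal/mol to -1.7 kcal/mol, a change of 0.4 kcal/mol.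

Within the class (480 counted pairs from 376 reactions), 0.5 kcal/mol is the median size of a difference's change, 18.6 kcal/mol that of a reaction energy's shift; in eight pairs out of ten the change is 1.0 kcal/mol or less; ranking is possible in electronic energy for 374 pairs: in free energy the ranking comes out the same in 337, opposite in none, too close to call in 37; that count includes this pair.

Looking ahead to the next pair of this class, the difference in electronic energy is kept as the estimate in free energy, with 1.0 kcal/mol either way covering eight cases out of ten; in 337 of the 374 ranked pairs the lower member stays the same; one reaction energy alone shifts by 18.6 kcal/mol in the median, at least double the 0.5 kcal/mol of a difference; whether the harmonic treatment is right in itself, these counts do not say.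

Held against that rule, this pair's difference changes by 0.4 kcal/mol, within the rule's 1.0 kcal/mol; the ranking is the same both times: the cyclobutyl member lies lower in electronic energy and in free energy.

How often such an estimate holds was counted on some computed cases of the class; for further cases it may hold less often.

Oxidised sulfur needs a larger basis than def2-SVP. On the same geometries the more reliable ωB97M-V/def2-TZVP gives electronic reaction energies of -35.1 kcal/mol for the 2-fluorophenyl member and -36.3 kcal/mol for the cyclobutyl member.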